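Which bonds have to be made and broken in `C/[CH:8]=[C:4](\C)[N:3]=[C:5]=O>>C[C@H:8]1[N:3]2[C:5](=O)[C@@:4]21C`, and what barrier does the calculation give for that step?

What changes in this step is this: a carbon-carbon bond forms, a carbon-nitrogen bond forms, a carbon-carbon double bond becomes a single bond and a carbon-nitrogen double bond becomes a single bond; the class of this step holds steps that start from one molecule, taken from a public data set and computed anew, that share one pattern of such changes with it. Membership goes by the changing bonds and by which of them share an atom, not by what else the molecule bears; the largest member has 9 non-hydrogen atoms.

Two bonds have to be made, C4-C5 and C8-N3, and nothing has to be broken outright. C4-C8 drops to a single bond, and N3-C5 drops to a single bond. The reactant is an open-chain isocyanate, a single molecule with no ring in it. N3 stands between two carbons: on one side C5, which also carries a double bond to oxygen, and on the other side C4, the inner carbon of an alkene. C4 bears a methyl group, and C8, the outer alkene carbon, bears a methyl group and a hydrogen; as drawn, these two methyl groups stand cis across C4-C8. The product is a bicycle of two three-membered rings that share C4-N3: one ring is C4, N3 and C8, the other is C4, N3 and C5. In it C5 is a ring carbonyl carbon, C4 is a stereocentre bearing its methyl group, C8 is a stereocentre bearing its methyl group and hydrogen, and N3 is bonded to three ring carbons.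

Geometries from B3LYP-D3(BJ)/def2-SVP; on them electronic energies in the gas phase, barriers from the minimum at the reactant end of the path. At B3LYP/def2-SVP this step's barrier is 73.5 kcal/mol, at B3LYP-D3(BJ)/def2-SVP 73.0 kcal/mol: a move by -0.5 kcal/mol. For that change the class's median is -0.4 kcal/mol over 91 steps computed alike; eight of ten lie between -1.6 kcal/mol and +0.5 kcal/mol; this step lies inside that span. The class's median move is small, -0.4 kcal/mol, so it is the allowance that counts; what carries over to a next step computed alike is the barrier at B3LYP/def2-SVP plus the class's median, with an allowance of 1.2 kcal/mol, as an estimate of the barrier at B3LYP-D3(BJ)/def2-SVP: of the steps counted, eight of ten or more bear that out. This step itself: 73.5 kcal/mol at B3LYP/def2-SVP against 73.0 kcal/mol at B3LYP-D3(BJ)/def2-SVP, 0.5 kcal/mol apart; with the median added 73.1 kcal/mol, 0.1 kcal/mol apart: within the allowance. This step is one of the 91 steps counted.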